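The bonds to make and to change are named by the atom labels of this reaction: `COC(=O)[c:5]1[n:7][n:1][cH:3][n:11][n:8]1.C[C:10]#[C:2]Br>>COC(=O)[C@:5]12[N:7]=[N:1][C@H:3]([N:11]=[N:8]1)[C:2](Br)=[C:10]2C`. The step drawn here, read from left to right, is a Diels-Alder reaction of an azine with an alkyne. Two bonds have to be made: C5-C10, between the ring carbon with the methyl ester group and the alkyne carbon with the methyl group, and C3-C2, between the ring carbon with the hydrogen and the alkyne carbon with the bromine. The azine `COC(=O)[c:5]1[n:7][n:1][cH:3][n:11][n:8]1` is a six-membered ring of four nitrogens and two carbons, with C5 and C3 opposite each other. The alkyne `C[C:10]#[C:2]Br` is a three-carbon chain ending in bromine. In the ring, C5-N7, C5-N8, N1-C3 and N11-C3 each drop to a single bond, and N7-N1 and N8-N11 each rise to a double bond. C10-C2 drops to a double bond. The product `COC(=O)[C@:5]12[N:7]=[N:1][C@H:3]([N:11]=[N:8]1)[C:2](Br)=[C:10]2C` is a bicyclic cage: C5 and C3 are now bridgeheads with four single bonds each, linked by three two-atom bridges. Electronic energies in the gas phase, barriers from the separated molecules; both levels on geometries from B3LYP-D3(BJ)/def2-SVP. Between B3LYP-D3(BJ)/def2-SVP and B3LYP-D3(BJ)/def2-TZVP this step's barrier moves by +2.9 kcal/mol: from 11.7 kcal/mol to 14.6 kcal/mol. The 182 steps of its class computed alike show +3.0 kcal/mol in the median for that change, eight of ten between +2.5 kcal/mol and +4.0 kcal/mol: this step lies inside that span. For a next step computed alike expect the barrier at B3LYP-D3(BJ)/def2-TZVP within 1.0 kcal/mol of its barrier at B3LYP-D3(BJ)/def2-SVP plus the class's median: eight of ten or more of the steps counted came within the allowance. If nothing is added, this step's barrier at B3LYP-D3(BJ)/def2-SVP is 2.9 kcal/mol off the one at B3LYP-D3(BJ)/def2-TZVP; the median puts the sum at 14.7 kcal/mol, a distance of 0.1 kcal/mol: within the allowance. This step belongs to the 182 steps counted.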